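Let us put the two reactants side by side on the board: `C[CH:6]([C:8]#N)[C:3](N)=[O:5]` and `C[C:6](O)([C:8]#N)[C:3](N)=[O:5]`. In each of them C6 carries a methyl group, the cyano group through C8, and the amide carbon C3. C3 bears an amino group and the carbonyl oxygen O5. The one thing that changes between the two is the fourth group on C6: a hydrogen in the hydrogen member, a hydroxy group in the hydroxy member. That group sits directly on a reacting atom, the one that gives up the cyano group.

What has to happen we can read off the products, `C/[CH:6]=[C:3](/N)[O:5][C:8]#N` and `C/[C:6](O)=[C:3](/N)[O:5][C:8]#N`. C6-C8 breaks and C8-O5 forms. Between reactant and product C6-C3 rises to a double bond and C3-O5 drops to a single bond. The reacting atoms C6, C3, O5 and C8 make a ring of four atoms at the transition state.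

What would one expect from the drawings alone? The forecaster pictured the cyano group leaving with its electron pair, so that the fragment of C6, C3 and O5 would take on the character of an allyl-like cation. It reasoned that a lone pair of the hydroxy oxygen could push into C6 as the cyano group departs, and that it should weaken the bond to the cyano carbon in the reactant as well. The forecaster thought that the hydrogen member would have only its methyl group to help with the developing charge. It expected a contact of the hydroxy group with the carbonyl oxygen or the cyano nitrogen to steady the reactant somewhat, but it judged that donation into C6 would count for more.

Now we need energies, and a convention for them: energies are given in electronic energy at B3LYP-D3/TZVP in the gas phase, unless something else is named, and a barrier is counted from the reactant as the data set optimised it on its own. The energies are the RGD1 data set's own, at B3LYP-D3/TZVP; the set assigned each saddle point to its reaction with a trained classifier and reports no path followed from any of them at a DFT level; bond orders and charges are ours, at B3LYP-D3(BJ)/def2-SVP on the data set's geometries.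

On which of the two barriers stands where: the blind forecast that the hydroxy member would have the lower barrier holds: the barrier in electronic energy at B3LYP-D3/TZVP in the gas phase (above the reactant as the data set optimised it on its own) for the hydrogen member, 88.0 kcal/mol, is higher than that for the hydroxy member, 84.7 kcal/mol. For the step from one member to the other, the calculation gives that the barrier in electronic energy at B3LYP-D3/TZVP in the gas phase (above the reactant as the data set optimised it on its own) of the hydroxy member lies 3.3 kcal/mol below that of the hydrogen member. On the size of that gap: the blind forecast of 4.0 kcal/mol for the gap by which the hydroxy member would lie below the other, both barriers taken in electronic energy at B3LYP-D3/TZVP in the gas phase (above the reactant as the data set optimised it on its own), came out 0.7 kcal/mol too large, which counts as a hit.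

Next we look at the saddle points themselves. A word on the yardstick: the bond orders are of Wiberg's kind, in the IAO basis, at B3LYP-D3(BJ)/def2-SVP on the data set's geometries. The group stands on C6. The bond to ask about is C6-C8, then its counterpart C8-O5, and for these the calculation finds that the two members are about the same in the C8-O5 distance, the C6-C8 distance, the mean share of their change in bond order that the two forming and breaking bonds have made and the synchronicity, all at the transition state. On where the saddle point sits, the transition state is late in both members.

That leaves the product side, where the calculation finds that the reaction energy in electronic energy at B3LYP-D3/TZVP in the gas phase (between the molecules of the two sides, each as the data set optimised it on its own) for the hydroxy member, 43.8 kcal/mol, is lower than that for the hydrogen member, 46.1 kcal/mol.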